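`[O:5]=[CH2:4].C=[C:8]1O[C:6]1(C)[NH:2]N`

Two bonds have to be made in this step, C4-C8 and O5-H2, and two have to be broken, C6-C8 and N2-H2. In `C=[C:8]1O[C:6]1(C)[NH:2]N` a three-membered ring holds C6, C8 and an oxygen atom. C8 carries an exocyclic methylene group, and C6 carries a methyl group and N2, which bears H2 and a second nitrogen. C6-C8 is a side of that ring, so the ring opens, while the oxygen stays bonded to both carbons. The other molecule, `[CH2:4]=[O:5]`, supplies C4 and O5: C4 becomes bonded to C8, and O5 takes up H2. C4-O5 drops to a single bond and C6-N2 rises to a double bond, which gives the open chain `C=[C:8]([CH2:4][OH:5])O/[C:6](C)=[N:2]/N`. At the saddle point the reacting atoms form a ring of six atoms: C4, C8, C6, N2, H2 and O5.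

The saddle point and the minima on both sides were optimised at B3LYP-D3(BJ)/def2-SVP in the gas phase; every other level here is a single point on those geometries. How high is the barrier at the level of the geometries, and what do the other levels give for this saddle point? Barriers are counted from the separated molecules; unless something else is named they are given in electronic energy, in the gas phase, at B3LYP-D3(BJ)/def2-SVP. For this step the calculation gives a barrier in electronic energy above the separated molecules at B3LYP-D3(BJ)/def2-SVP in the gas phase that comes to 26.3 kcal/mol. Next comes the level with the same basis set, which yields a barrier in electronic energy above the separated molecules at B3LYP/def2-SVP//B3LYP-D3(BJ)/def2-SVP in the gas phase that comes to 31.3 kcal/mol. Set against B3LYP-D3(BJ)/def2-SVP, B3LYP/def2-SVP//B3LYP-D3(BJ)/def2-SVP raises the barrier, counted from the separated molecules, by 5.0 kcal/mol, both in electronic energy in the gas phase. The remaining level differs in both functional and basis set. Its single point on the same geometries yields a barrier in electronic energy above the separated molecules at ωB97M-V/def2-TZVP//B3LYP-D3(BJ)/def2-SVP in the gas phase that comes to 33.6 kcal/mol. Set against B3LYP-D3(BJ)/def2-SVP, ωB97M-V/def2-TZVP//B3LYP-D3(BJ)/def2-SVP raises the barrier, counted from the separated molecules, by 7.3 kcal/mol, both in electronic energy in the gas phase.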